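Faced with `CCC(C)(C)[C:8]#[CH:3].C[S:7][OH:5]>>CCC(C)(C)/[CH:8]=[CH:3]/[S@:7](C)=[O:5]`, the forecaster pictured C3, C8, H5, O5 and S7 in one cyclic arrangement at the transition state. As drawn, from left to right, this step is a syn addition of a sulfenic acid to an alkyne over five centres, giving the vinyl sulfoxide. Partner A is `[CH:3]#[C:8]C(C)(C)CC`, which bears C3 and C8, and partner B is `C[S:7][OH:5]`, which bears H5, O5 and S7. In partner A the triple bond stands at the end of the chain: C3 carries a hydrogen, and C8 carries a quaternary carbon with two methyl groups and an ethyl group. In partner B, S7 bears a methyl group and O5, and O5 bears H5. The drawing asks for three changes: C8-H5 forms, C3-S7 forms and O5-H5 breaks. C8-C3 is a triple bond on the left and a double bond on the right, where the sulfur group on C3 and the tertiary alkyl group on C8 stand on opposite sides. O5-S7 goes from a single bond to a double bond.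

The forecaster reasoned that the sulfur-carbon bond would form with nucleophilic character. It reasoned that O5 would assist the proton shift, which it mistakenly thought should become easier as the oxygen grows more basic; O5 is the proton donor, and a more basic oxygen holds its proton more tightly. The forecaster inferred a barrier from the weakness of the acid and the unactivated triple bond. It expected C3-S7 to be stretched beyond the final single bond at the transition state. H5 should sit between O5 and C8, with the new carbon-hydrogen bond partly made. The forecaster judged that both bond changes would be partially advanced. It concluded that the transition state would be central.

The calculation locates a transition state with a single imaginary frequency of 1008i cm-1. In that mode, of the stretching of the three forming and breaking bonds in the imaginary mode, C8-H5 makes up 55%, and of the stretching of the three forming and breaking bonds in the imaginary mode, O5-H5 makes up 45%. The optimised structure has C8-H5 measuring 1.44 Å at the transition state, and the path ends with C8-H5 measuring 1.10 Å at the product end of the path. For the carbon-hydrogen distance, the blind forecast of 1.50 Å for C8-H5 at the transition state came out 0.06 Å too long, which counts as a hit. The sulfur end of the cycle shows C3-S7 measuring 2.36 Å, and the path ends with C3-S7 measuring 1.81 Å at the product end of the path. The blind forecast of 2.35 Å for C3-S7 at the transition state came out 0.01 Å too short, which counts as a hit. The breaking bond spans O5-H5 measuring 0.98 Å at the reactant end of the path and then O5-H5 measuring 1.17 Å at the transition state.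

How the electrons have moved comes next. Bond orders are Wiberg bond orders in the IAO basis and charges are IAO charges, at B3LYP-D3(BJ)/def2-SVP. The optimised structure carries C8-H5 with a bond order of 0.36 at the transition state, C3-S7 with a bond order of 0.40 and O5-H5 with a bond order of 0.51. The link between the alkyne carbons stands at C8-C3 with a bond order of 2.35. C8-H5 has covered 38% of the way to its product bond order, C3-S7 has covered 46% of the way to its product bond order and O5-H5 has covered 39% of the way to its product bond order. On average the three forming and breaking bonds stand at 41% of their change in bond order, with a synchronicity of 0.94 at the transition state. The blind forecast that the transition state would be central holds: this is a central transition state. Along the path the bonds change in one stage, and along the path O5-H5 and C8-H5 change together.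

Between the partners, partner B has given up 0.16 e of charge at the transition state, and partner A has taken up 0.16 e of charge at the transition state. The sulfur atom carries 0.32 e on S7 at the reactant end of the path and then 0.63 e on S7 at the transition state. The internal alkyne carbon carries -0.02 e on C8 at the reactant end of the path and then -0.17 e on C8 at the transition state.

The energies remain. Unless something else is named, an energy here is an electronic energy at B3LYP-D3(BJ)/def2-TZVP on geometries from B3LYP-D3(BJ)/def2-SVP in the gas phase, and a barrier is counted from the separated molecules. The frontier orbitals of the separate molecules offer a gap of 7.2 eV from the HOMO of partner A to the LUMO of partner B at B3LYP-D3(BJ)/def2-SVP. The opposite pairing offers a gap of 7.4 eV from the HOMO of partner B to the LUMO of partner A at B3LYP-D3(BJ)/def2-SVP. From end to end the step carries a -32.1 kcal/mol reaction energy in electronic energy between the separate, relaxed molecules of the two sides at B3LYP-D3(BJ)/def2-TZVP//B3LYP-D3(BJ)/def2-SVP in the gas phase. The climb divides into the distortion of each partner and the interaction between them: the 18.2 kcal/mol of electronic energy to distort partner A, the 20.1 kcal/mol of electronic energy to distort partner B and the electronic interaction energy of -29.1 kcal/mol between them add up to the barrier of 9.2 kcal/mol in electronic energy above the separated molecules at B3LYP-D3(BJ)/def2-SVP in the gas phase. The calculation gives a barrier in electronic energy above the separated molecules at B3LYP-D3(BJ)/def2-TZVP//B3LYP-D3(BJ)/def2-SVP in the gas phase that comes to 11.3 kcal/mol. The blind forecast of 22.0 kcal/mol for the barrier in electronic energy above the separated molecules at B3LYP-D3(BJ)/def2-TZVP//B3LYP-D3(BJ)/def2-SVP in the gas phase came out 10.7 kcal/mol too high.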